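`Fc1cc(F)cc([C@H:5]([CH:8]=[CH2:2])[O:4][C:7](C(F)(F)F)=[NH:9])c1`

We begin with the ring of six atoms that the reacting atoms form at the saddle point: N9, C7, O4, C5, C8 and C2. The shape of that ring at the saddle point is a chair. Let us write the step on the board as drawn: `Fc1cc(F)cc([C@H:5]([CH:8]=[CH2:2])[O:4][C:7](C(F)(F)F)=[NH:9])c1>>Fc1cc(F)cc(/[CH:5]=[CH:8]/[CH2:2][NH:9][C:7](C(F)(F)F)=[O:4])c1`. On the left, N9 is double-bonded to C7, C7 carries O4 and the trifluoromethyl group, and O4 is bonded to C5. C5 bears the difluorophenyl ring and C8, and C8 is double-bonded to C2. Reading across to the right, N9-C2 forms and O4-C5 breaks. C7-O4 rises to a double bond and N9-C7 drops to a single bond. Along the carbon chain, C5-C8 rises to a double bond and C8-C2 drops to a single bond. The step drawn here, read from left to right, is a [3,3]-sigmatropic rearrangement of an allylic imidate to an amide (the Overman type).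

We locate the saddle point and the minima on both sides at B3LYP-D3(BJ)/def2-SVP; every other level we take up here is a single point on those geometries. How high is the barrier at the level of the geometries, and what is the reaction energy? How far does each number shift when we change the dispersion term, the basis set or the functional? The level is B3LYP-D3(BJ)/def2-SVP in the gas phase, the energies are given in electronic energy and a barrier is counted from the reactant at its lowest located minimum, unless something else is named. For this step the calculation gives a barrier of 28.3 kcal/mol at B3LYP-D3(BJ)/def2-SVP in the gas phase, in electronic energy, above the reactant at its lowest located minimum. Beside it stands a -23.0 kcal/mol reaction energy at B3LYP-D3(BJ)/def2-SVP in the gas phase, in electronic energy, between the reactant and the product, each at its lowest located minimum.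

Let us take the dispersion term first. At B3LYP-D3(BJ)/def2-SVP, in electronic energy, the D3(BJ) dispersion term lowers the barrier, counted from the reactant at its lowest located minimum, by 1.7 kcal/mol. With that term left off, the step has a barrier of 30.0 kcal/mol at B3LYP/def2-SVP//B3LYP-D3(BJ)/def2-SVP in the gas phase, in electronic energy, above the reactant at its lowest located minimum. Its companion is a -24.2 kcal/mol reaction energy at B3LYP/def2-SVP//B3LYP-D3(BJ)/def2-SVP in the gas phase, in electronic energy, between the reactant and the product, each at its lowest located minimum.

Now we keep the dispersion term and change the basis set. The step then has a barrier of 25.8 kcal/mol at B3LYP-D3(BJ)/def2-TZVP//B3LYP-D3(BJ)/def2-SVP in the gas phase, in electronic energy, above the reactant at its lowest located minimum. Next to it we write a -21.5 kcal/mol reaction energy at B3LYP-D3(BJ)/def2-TZVP//B3LYP-D3(BJ)/def2-SVP in the gas phase, in electronic energy, between the reactant and the product, each at its lowest located minimum. In electronic energy in the gas phase, the change from B3LYP-D3(BJ)/def2-SVP to B3LYP-D3(BJ)/def2-TZVP//B3LYP-D3(BJ)/def2-SVP lowers the barrier, counted from the reactant at its lowest located minimum, by 2.5 kcal/mol.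

We turn to another functional and start again from the first basis set. Here the board carries a barrier of 32.7 kcal/mol at PBE0-D3(BJ)/def2-SVP//B3LYP-D3(BJ)/def2-SVP in the gas phase, in electronic energy, above the reactant at its lowest located minimum. Its partner is a -24.3 kcal/mol reaction energy at PBE0-D3(BJ)/def2-SVP//B3LYP-D3(BJ)/def2-SVP in the gas phase, in electronic energy, between the reactant and the product, each at its lowest located minimum. In electronic energy in the gas phase, the change from B3LYP-D3(BJ)/def2-SVP to PBE0-D3(BJ)/def2-SVP//B3LYP-D3(BJ)/def2-SVP raises the barrier, counted from the reactant at its lowest located minimum, by 4.4 kcal/mol.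

What happens on the second basis set with that functional? We find a barrier of 30.3 kcal/mol at PBE0-D3(BJ)/def2-TZVP//B3LYP-D3(BJ)/def2-SVP in the gas phase, in electronic energy, above the reactant at its lowest located minimum. Alongside comes a -22.6 kcal/mol reaction energy at PBE0-D3(BJ)/def2-TZVP//B3LYP-D3(BJ)/def2-SVP in the gas phase, in electronic energy, between the reactant and the product, each at its lowest located minimum. In electronic energy in the gas phase, the change from B3LYP-D3(BJ)/def2-SVP to PBE0-D3(BJ)/def2-TZVP//B3LYP-D3(BJ)/def2-SVP raises the barrier, counted from the reactant at its lowest located minimum, by 2.0 kcal/mol.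

One level remains on our list. It gives a barrier of 34.1 kcal/mol at ωB97M-V/def2-TZVP//B3LYP-D3(BJ)/def2-SVP in the gas phase, in electronic energy, above the reactant at its lowest located minimum. With it we note a -18.6 kcal/mol reaction energy at ωB97M-V/def2-TZVP//B3LYP-D3(BJ)/def2-SVP in the gas phase, in electronic energy, between the reactant and the product, each at its lowest located minimum. In electronic energy in the gas phase, the change from B3LYP-D3(BJ)/def2-SVP to ωB97M-V/def2-TZVP//B3LYP-D3(BJ)/def2-SVP raises the barrier, counted from the reactant at its lowest located minimum, by 5.8 kcal/mol.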